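Bonds to make and break, read off `C[N:4]([SiH3:1])[C:3](c1ccc([N+](=O)[O-])cc1)=[O:8]>>C/[N:4]=[C:3](\c1ccc([N+](=O)[O-])cc1)[O:8][SiH3:1]`: Si1-O8 forms and Si1-N4 breaks. The step drawn here, read from left to right, is a 1,3-shift of a silyl group from nitrogen to oxygen.

Note to self on the left-hand side: one neutral molecule, an amide with silicon on its nitrogen. N4 has three neighbours: the methyl group, Si1 and the carbonyl carbon C3. It carries no hydrogen. Si1 belongs to a silyl group with three hydrogens, and Si1-N4 is its one bond to a heavy atom. C3 also has three neighbours: N4, O8 through the double bond, and a carbon of a benzene ring. That ring has a nitro group para to C3. None of the bonds in the ring or the nitro group changes, and the nitro group holds the one pair of formal charges on both sides of the arrow. O8 is bonded to C3 alone in the reactant. No second molecule, catalyst or counterion is drawn. All four changing bonds lie within the chain Si1, N4, C3, O8, with N4 and C3 as the links between silicon and oxygen.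

Besides the silicon bonds, two bonds change order: N4-C3 rises to a double bond and C3-O8 drops to a single bond. What's new in the product: Si1 now stands on O8 with its three hydrogens, N4 bears the methyl group and the double bond to C3, and C3 bears the ring and a single bond to O8. As drawn, the methyl group and O8 are trans across the N4-C3 double bond.

Barriers from the reactant at its lowest located minimum, in electronic energy, in the gas phase, on geometries optimised at B3LYP-D3(BJ)/def2-SVP. Between M06-2X/def2-TZVP and ωB97M-V/def2-TZVP this step's barrier moves by -0.9 kcal/mol: from 11.8 kcal/mol to 10.9 kcal/mol. Of its class 137 steps are computed alike: for them that move has a median of -1.3 kcal/mol, and eight of ten lie between -1.7 kcal/mol and -0.6 kcal/mol: this step lies inside that span. The barrier at M06-2X/def2-TZVP with the class's median added came within 0.7 kcal/mol of the barrier at ωB97M-V/def2-TZVP in eight of ten or more of these steps: allow for as much on a next step of the class. For this step the sum is 10.5 kcal/mol and the barrier at ωB97M-V/def2-TZVP 10.9 kcal/mol: 0.4 kcal/mol apart, within the allowance; taken as it is, the barrier at M06-2X/def2-TZVP misses that at ωB97M-V/def2-TZVP by 0.9 kcal/mol; this step is one of the 137 steps counted.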